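Here is what is on the page: `COc1ccc2c(=O)cc([C@H](Cc3ccc(O)cc3)[OH:4])oc2c1.CN(C)c1cc[n+:6]([C:9](C)=O)cc1.CC(=O)[O-:8]>>COc1ccc2c(=O)cc([C@H](Cc3ccc(O)cc3)[O:4][C:9](C)=O)oc2c1.CC(=O)[OH:8].CN(C)c1cc[n:6]cc1`. On the left, the substrate is a fused two-ring core with a methoxy group. Its side chain holds the hydroxyl group O4-H4 on a stereocentre, and that stereocentre is joined to a methylene that carries a phenol ring. The acetyl dimethylaminopyridinium has its acetyl carbon C9 bonded to the ring nitrogen N6, which bears the formal positive charge. The acetate bears the negative charge, and O8 is the oxygen labelled on it. On the right, O4 is bonded to C9 in an ester, the former H4 sits on O8 in acetic acid, and N6 is the neutral nitrogen of the aminopyridine. O4-C9 forms, H4-O8 forms, C9-N6 breaks and O4-H4 breaks.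

What happens here is an acyl transfer from an acyl pyridinium ion to an alcohol, with a carboxylate taking the proton.

The forecaster was shown the structures, the bonds that change, the method and the questions, but no number. The forecaster pictured one transition state with the attack of O4 on C9 coupled to the removal of H4 by acetate. It expected the reactants to lie as a tight ion pair in the gas phase. The forecaster reasoned that a highly electrophilic acyl cation should keep the barrier down. It also thought that growing charge on O4 would help drive the proton to acetate. Against this, the forecaster argued that the ring system would make O4 somewhat less nucleophilic and that the ion pair would have to rearrange partly.

For O4-C9 the forecaster expected a long but well developed bond, between a contact distance and a finished ester bond. It reasoned that a reactive cationic acyl centre would give this length. The forecaster expected the proton to be shifted substantially toward acetate, with O4-H4 stretched well beyond a normal hydroxyl length. It judged a carboxylate in the gas phase to be a strong base.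

Now to the computed structures and energies. The origin of the geometries and energies is OrbMol v2, a neural network potential. The potential was built to copy ωB97M-V/def2-TZVPD. Electronic energies were corrected by a small network taught on similar steps at the potential's target DFT level. Values are gas-phase electronic energy, measured from the starting minimum; in that minimum the molecules lie together as a single complex. For the bonds, Wiberg bond orders stem from GFN2-xTB.

How high is the step? It carries a 3.4 kcal/mol barrier. The blind forecast of 10.0 kcal/mol for the barrier was 6.6 kcal/mol too high. Across the step the computation finds a reaction energy of -13.9 kcal/mol between the two end minima, where the products stay together as one complex. One conformer and arrangement of the partners was followed, and a lower one is not ruled out.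

Take the bond to the ring nitrogen: the structures give a C9-N6 separation of 1.48 Å at the path's reactant end and C9-N6 at 1.51 Å in the transition structure. The saddle point also carries a bond order of 0.86 for C9-N6. On the acetate side, the proton's new partner shows H4-O8 at 1.12 Å at the saddle point, with a bond order of 0.55 for H4-O8. The acetic acid has H4-O8 at 0.98 Å at the path's product end.

Now the attacking oxygen. The finished ester has O4-C9 of length 1.38 Å at the path's end. The optimised saddle point gives a bond order of 0.22 for O4-C9 at the saddle point and O4-C9 at 2.13 Å at the saddle. The forecast of 1.75 Å for O4-C9 proved 0.38 Å too short.

That leaves the hydroxyl proton. The hydroxyl group opens with an O4-H4 separation of 1.03 Å at the reactant end of the path. Across from it stand a bond order of 0.27 for O4-H4 at the saddle point and O4-H4 at 1.32 Å in the transition structure. The forecast of 1.15 Å for O4-H4 proved 0.17 Å too short. Zero-point energy is missing from the electronic energies, while a hydrogen moves in this step. The path ends with the pyridine off the carbon, and a shallow adduct in between cannot be ruled out at the reference level.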